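`n1[cH:2][c:3]([c:9](cc1N1CCCCCC1)[C:6]#N)-[c:7]1[c:1]([Cl:4])c(cc[cH:10]1)Cl`

I start with what flanks C3-C7 in `n1[cH:2][c:3]([c:9](cc1N1CCCCCC1)[C:6]#N)-[c:7]1[c:1]([Cl:4])c(cc[cH:10]1)Cl`. Around C3-C7, C1 bears a chlorine, C10 bears a hydrogen, C9 bears a cyano group and C2 bears a hydrogen. C6 is the carbon of the cyano group, and it reaches outward from C9. The ring holding C3 is a pyridine, and its ring nitrogen is bonded to C2. The ring holding C7 is a benzene, and another chlorine sits on the carbon beyond C1. Further round the pyridine, a saturated ring joins through its own nitrogen. I treat that ring and that outer chlorine as passengers. They sit away from the bond I care about. What happens here is the passage of two linked aromatic rings through a common plane. The drawing gives me connections and leaves the shape open. Behind both energies and geometries stands a neural network potential named OrbMol v2. I put my questions down before I read anything. Which atoms meet when the rings share a plane? How far do the ring planes stand apart at each point? Which contact is tightest on each edge? Does C3-C7 stretch at the top? Does the ring angle at C7 give way? How tall is the barrier? Do start and end sit level?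

I take the shape first. In the flat form C9 lines up with C10, and C2 with C1. The torsion angle C9-C3-C7-C1 measures 180° at the top. The angle between the two ring planes reads 0° at the top, against about 60° at the outset and about 60° at the finish. Now I look at each edge in turn. On the edge where C9 faces C10, the closest contact at the top is C6···H10 at 2.03 Å. On the edge where C2 faces C1, the closest contact at the top is H2···Cl4 at 2.22 Å. The potential approximates ωB97M-V/def2-TZVPD. Next I check the bond and the angle beside it. At the top C3-C7 reads 1.51 Å; it is 1.48 Å at the outset and 1.48 Å at the finish. The angle C3-C7-C10 reads 118° at the top, against 120° at the outset and 120° at the finish.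

Now I turn to the energies. The zero is the first minimum, in gas-phase electronic energy, save where noted. I read a saddle point 14.0 kcal/mol above the start in electronic energy. I also read a barrier of 15.0 kcal/mol in free energy at 298 K, low modes after Grimme. The barrier comes from one starting conformer. The end minus the start comes to 0.1 kcal/mol in electronic energy, and the two count as level. In free energy at 298 K, end minus start is 0.1 kcal/mol. I note one limit on this path before I stop. The passage with C9 facing C1 was not computed.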